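The bonds at stake carry their labels in the reaction as drawn, `CC(C)(C)[CH:1]=[C:8]=O.CC(Cl)=[C:6]=[O:3]>>C/C(Cl)=[C:6]1\[C@@H:1](C(C)(C)C)[C:8](=O)[O:3]1`. C1-C6 and C8-O3 are the two new bonds. C1-C8 drops to a single bond, and C6-O3 drops to a single bond. C1 bears the tert-butyl group and one hydrogen, and C8, bonded to it, carries the oxygen that remains a carbonyl oxygen in the product. In the right-hand molecule, O3 is the oxygen on C6, and the carbon doubly bonded to C6 carries a methyl group and a chlorine atom. C1, C6, O3 and C8 close a four-membered ring, so the carbon with the methyl group and the chlorine stays outside the ring, still doubly bonded to C6.

As drawn, from left to right, this step is a [2+2] cycloaddition of two ketenes to a 4-alkylidene beta-lactone (the diketene type).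

What is open concerns the energy of this one step. How high does the saddle point lie above the two separated molecules? How far does that height depend on the level of theory? And how much energy separates the two sides of the reaction at each level? The saddle point and the minima on both sides were optimised at B3LYP-D3(BJ)/def2-SVP in the gas phase. M06-2X/6-311+G(d,p) and PBE0-D3(BJ)/def2-SVP then enter as single points on those same structures. Unless something else is named, an energy here is an electronic energy at B3LYP-D3(BJ)/def2-SVP in the gas phase, and a barrier is counted from the separated molecules.

Begin with what each change of level does to the barrier of this saddle point. In electronic energy in the gas phase, the change from B3LYP-D3(BJ)/def2-SVP to M06-2X/6-311+G(d,p)//B3LYP-D3(BJ)/def2-SVP raises the barrier, counted from the separated molecules, by 2.2 kcal/mol. For the remaining single point, in electronic energy in the gas phase, the change from B3LYP-D3(BJ)/def2-SVP to PBE0-D3(BJ)/def2-SVP//B3LYP-D3(BJ)/def2-SVP lowers the barrier, counted from the separated molecules, by 2.6 kcal/mol. Now the values themselves, in the same order of levels. The barrier in electronic energy above the separated molecules in the gas phase, always with the saddle point and the minima on both sides as optimised at B3LYP-D3(BJ)/def2-SVP, comes to 18.5 kcal/mol at B3LYP-D3(BJ)/def2-SVP, 20.7 kcal/mol at M06-2X/6-311+G(d,p) and 15.8 kcal/mol at PBE0-D3(BJ)/def2-SVP.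

The two sides of the step also stand apart in energy, and the same three levels apply. The optimised structures themselves give a reaction energy in electronic energy between the separate, relaxed molecules of the two sides at B3LYP-D3(BJ)/def2-SVP in the gas phase that comes to -37.5 kcal/mol. The one single point gives a reaction energy in electronic energy between the separate, relaxed molecules of the two sides at M06-2X/6-311+G(d,p)//B3LYP-D3(BJ)/def2-SVP in the gas phase that comes to -37.2 kcal/mol. The remaining single point gives a reaction energy in electronic energy between the separate, relaxed molecules of the two sides at PBE0-D3(BJ)/def2-SVP//B3LYP-D3(BJ)/def2-SVP in the gas phase that comes to -45.5 kcal/mol.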